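Which bonds have to be made in `C=C[N:3]=[N+:7]=[N-:6].c1cncc(C[C:9]#[CH:5])c1>>C=C[n:3]1[n:7][n:6][c:9](Cc2cccnc2)[cH:5]1`? N3-C5 and N6-C9 are the two that form. And which have to be broken? None outright: N7-N6 and C5-C9 are still drawn on the right, as members of the new ring. The step drawn here, read from left to right, is a 1,3-dipolar cycloaddition of an azide to an alkyne.

Now read the two partners from the drawing. In `C=C[N:3]=[N+:7]=[N-:6]` a chain of three nitrogens runs from N3, which carries the vinyl group, through N7 to N6. In `[CH:5]#[C:9]Cc1cccnc1` the triple bond C5-C9 ends at C5, which bears a hydrogen, while C9 carries a methylene group linked to a pyridine ring. N3 meets C5, and N6 meets C9. The product `C=Cn1cc(Cc2cccnc2)nn1` has a five-membered ring with three adjacent nitrogens.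

The saddle point and the minima on both sides were optimised at B3LYP-D3(BJ)/def2-SVP in gas phase. Every other level you meet today is a single point on those geometries. What is open for you? How high is the barrier at the geometry's own level? What does each other level give for this saddle point? How far does each of those numbers stand from the first?

One convention for what comes: energies are given in electronic energy at B3LYP-D3(BJ)/def2-SVP in the gas phase and a barrier is counted from the separated molecules, unless something else is named.

How high, then? At the geometry's own level the calculation gives a barrier of 14.4 kcal/mol in electronic energy above the separated molecules at B3LYP-D3(BJ)/def2-SVP in the gas phase. Two of the other levels keep the basis set of the geometry. The first of them yields a barrier of 19.2 kcal/mol in electronic energy above the separated molecules at B3LYP/def2-SVP//B3LYP-D3(BJ)/def2-SVP in the gas phase. The second yields a barrier of 14.4 kcal/mol in electronic energy above the separated molecules at PBE0-D3(BJ)/def2-SVP//B3LYP-D3(BJ)/def2-SVP in the gas phase. The remaining three levels use another basis set. With the first of these you read a barrier of 23.4 kcal/mol in electronic energy above the separated molecules at M06-2X/def2-TZVP//B3LYP-D3(BJ)/def2-SVP in the gas phase. Next comes a barrier of 22.5 kcal/mol in electronic energy above the separated molecules at ωB97X-D/def2-TZVP//B3LYP-D3(BJ)/def2-SVP in the gas phase. The final single point gives a barrier of 20.7 kcal/mol in electronic energy above the separated molecules at ωB97M-V/def2-TZVP//B3LYP-D3(BJ)/def2-SVP in the gas phase.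

And the two ends of the step? The geometry's own level has a reaction energy that comes to -73.4 kcal/mol in electronic energy between the separate, relaxed molecules of the two sides at B3LYP-D3(BJ)/def2-SVP in the gas phase. Take the other levels in the order you have just heard. First stands a reaction energy that comes to -68.0 kcal/mol in electronic energy between the separate, relaxed molecules of the two sides at B3LYP/def2-SVP//B3LYP-D3(BJ)/def2-SVP in the gas phase. Then comes a reaction energy that comes to -82.5 kcal/mol in electronic energy between the separate, relaxed molecules of the two sides at PBE0-D3(BJ)/def2-SVP//B3LYP-D3(BJ)/def2-SVP in the gas phase. The other basis set brings a reaction energy that comes to -69.7 kcal/mol in electronic energy between the separate, relaxed molecules of the two sides at M06-2X/def2-TZVP//B3LYP-D3(BJ)/def2-SVP in the gas phase. Next you have a reaction energy that comes to -72.4 kcal/mol in electronic energy between the separate, relaxed molecules of the two sides at ωB97X-D/def2-TZVP//B3LYP-D3(BJ)/def2-SVP in the gas phase. The series closes with a reaction energy that comes to -73.3 kcal/mol in electronic energy between the separate, relaxed molecules of the two sides at ωB97M-V/def2-TZVP//B3LYP-D3(BJ)/def2-SVP in the gas phase.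

Now hold each barrier against the geometry's own level, in that order. Begin with the basis set of the geometry: in electronic energy in the gas phase, the change from B3LYP-D3(BJ)/def2-SVP to B3LYP/def2-SVP//B3LYP-D3(BJ)/def2-SVP raises the barrier, counted from the separated molecules, by 4.8 kcal/mol. With that basis set kept, in electronic energy in the gas phase, the change from B3LYP-D3(BJ)/def2-SVP to PBE0-D3(BJ)/def2-SVP//B3LYP-D3(BJ)/def2-SVP moves the barrier, counted from the separated molecules, by 0.0 kcal/mol: the two values count as about the same. Then turn to the other basis set: in electronic energy in the gas phase, the change from B3LYP-D3(BJ)/def2-SVP to M06-2X/def2-TZVP//B3LYP-D3(BJ)/def2-SVP raises the barrier, counted from the separated molecules, by 9.0 kcal/mol. Next, in electronic energy in the gas phase, the change from B3LYP-D3(BJ)/def2-SVP to ωB97X-D/def2-TZVP//B3LYP-D3(BJ)/def2-SVP raises the barrier, counted from the separated molecules, by 8.1 kcal/mol. Finally, in electronic energy in the gas phase, the change from B3LYP-D3(BJ)/def2-SVP to ωB97M-V/def2-TZVP//B3LYP-D3(BJ)/def2-SVP raises the barrier, counted from the separated molecules, by 6.3 kcal/mol.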